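`COc1ccc(/[C:2](C)=[S+:4]/[O-:1])cc1.FC(F)(F)[C:3]#[CH:8]`

Two bonds have to be made: C2-C8 forms, joining the carbon that carries the sulfur to the terminal carbon of a triple bond, and O1-C3 forms, joining an oxygen to the internal carbon of that triple bond. No bond is drawn as breaking outright. In the same step C2-S4 drops to a single bond and C8-C3 drops to a double bond. The first reactant is `COc1ccc(/[C:2](C)=[S+:4]/[O-:1])cc1`. Its C2 is doubly bonded to S4 and carries two groups, a methyl group and a benzene ring with a methoxy group para to the point of attachment. As drawn, the aryl ring stands trans to O1 across that double bond and the methyl group cis to it. S4 bears a formal positive charge and O1, bonded to S4 alone, a formal negative charge. The second reactant is `FC(F)(F)[C:3]#[CH:8]`. C3 and C8 are the two carbons of its triple bond: C3 carries the trifluoromethyl group and C8 carries one hydrogen. The product is `COc1ccc([C@:2]2(C)[S:4][O:1][C:3](C(F)(F)F)=[CH:8]2)cc1`. It has no formal charges as drawn, and its ring of five atoms runs C2, S4, O1, C3, C8 and back to C2. The ring holds one sulfur, one oxygen and three carbons, with S4 and O1 as neighbours. C2 is now a saturated ring carbon with four different neighbours: S4, C8, the methyl group and the aryl ring, and the product is drawn as one configuration at this centre. C3 bears the trifluoromethyl group and O1, and stands in a ring double bond with C8. C8 keeps its hydrogen and is attached to C2. The methoxy group stays on the aryl ring, para to C2. A card of this reaction's class is counted over 43 reactions that we have computed ourselves, each with a path that joins its two ends; each is, as drawn, a 1,3-dipolar cycloaddition of a sulfine (a thiocarbonyl oxide) to an alkyne; all of them are computed here along the path that bonds the substituted carbon of the alkyne to the oxygen end of the dipole, and vary in the group trans to the oxygen on the thiocarbonyl S-oxide's methyl-bearing carbon and in the group on the triple bond. The level is ωB97M-V/def2-TZVP//B3LYP-D3(BJ)/def2-SVP in the gas phase, the energies are electronic, and a barrier counts from the separated molecules. Eight of ten barriers of the card lie between 18.5 kcal/mol and 23.8 kcal/mol; the median is 21.2 kcal/mol. Tried on its own members, each left out in turn, the median of the others misses the calculated barrier by 1.7 kcal/mol on the mean; 60% of these estimates lie within two kcal/mol. Left out in its turn, this reaction is given 21.3 kcal/mol. Computed for this reaction itself, the barrier is 18.5 kcal/mol. Among the card's barriers this one lies at the lower edge of the span that holds eight of ten. The estimate missed by 2.8 kcal/mol, too high; that is larger than the card's mean error of 1.7 kcal/mol. At the saddle point, C2-C8 measures 2.06 Å to 2.26 Å in eight of ten of the card's reactions, 2.11 Å by the card's estimate and 2.26 Å in the calculation; O1-C3 measures 2.08 Å to 2.44 Å in eight of ten of the card's reactions, 2.28 Å by the card's estimate and 2.07 Å in the calculation. As judged by how far its bonds have changed, the saddle point is early.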